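An ethynyl group, a vinyloxy group and a dimethoxymethyl group sit on one stereogenic carbon in the reactant of `COC(OC)[C@@H:9]([C:2]#[CH:7])[O:1][CH:5]=[CH2:3]>>COC(OC)[CH:9]=[C:2]=[CH:7][CH2:3][CH:5]=[O:1]`. As drawn, from left to right, this step is a propargyl Claisen-type [3,3]-sigmatropic rearrangement to an allene. The stereogenic carbon C9 bears, besides one hydrogen, the acetal carbon with its two methoxy groups, the alkyne carbon C2 and the ether oxygen O1. The triple bond links C2 to the terminal carbon C7, which carries one hydrogen. On its other side O1 is bonded to C5, the inner vinyl carbon, which carries one hydrogen and is doubly bonded to the terminal methylene carbon C3. The atoms C3, C5, O1, C9, C2 and C7 make up an open chain with an unsaturated pair at each end. At the saddle point these six reacting atoms form a ring. The acetal carbon and its methoxy groups lie outside the list of changing bonds. The one new bond, C3-C7, forms between the methylene end of the vinyl group and the terminal alkyne carbon. The one bond that breaks is O1-C9, between the ether oxygen and the stereogenic carbon. Four bonds change order: C5-O1 rises to a double bond, C3-C5 drops to a single bond, C9-C2 rises to a double bond, and C2-C7 drops from a triple to a double bond. New in the product are an aldehyde at C5 and an allene running through C9, C2 and C7, with C3 as a methylene link between C7 and C5. Gas phase, electronic energies, barriers from the reactant at its lowest located minimum; the geometries come from B3LYP-D3(BJ)/def2-SVP. +4.8 kcal/mol: by so much this step's barrier moves from B3LYP-D3(BJ)/def2-SVP, 26.1 kcal/mol, to ωB97M-V/def2-TZVP, 30.9 kcal/mol. Eight of ten of the 112 steps of its class computed alike show a move between +4.0 kcal/mol and +6.5 kcal/mol, with a median of +4.7 kcal/mol: this step lies inside that span. The barrier at B3LYP-D3(BJ)/def2-SVP with the class's median added came within 1.8 kcal/mol of the barrier at ωB97M-V/def2-TZVP in eight of ten or more of these steps: allow for as much on a next step of the class. On this step itself 26.1 kcal/mol with the median added gives 30.8 kcal/mol, 0.1 kcal/mol from the 30.9 kcal/mol at ωB97M-V/def2-TZVP: within that allowance; without the median added the miss is 4.8 kcal/mol; this step is one of the 112 steps counted.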